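`[CH:4]#[N+:7][O-:6].CO[C:9]1=[CH:8]CCCC1=O`

Start with the bonds, as you always do. Two bonds have to be made: C4-C8 forms and O6-C9 forms. No bond is broken outright. What do you need besides? Look at the drawn structures. The triple bond C4-N7 drops to a double bond, and the ring double bond C8-C9 drops to a single bond.

Now the two molecules. One is `[CH:4]#[N+:7][O-:6]`, three heavy atoms in a row, with a formal positive charge on N7 and a formal negative charge on O6. The other is `CO[C:9]1=[CH:8]CCCC1=O`, a six-membered ring. C9 carries the methoxy group and is bonded to the carbonyl carbon. C8 carries one hydrogen and is bonded to a methylene group. The product is `CO[C@:9]12C(=O)CCC[C@H:8]1[CH:4]=[N:7][O:6]2`. In it a new five-membered ring, made of C4, N7, O6, C9 and C8, shares the C8-C9 bond with the old six-membered ring.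

So the two ends of the small molecule meet two different carbons. That leaves you with questions. Do the two new bonds change together or one after the other? Where on the path does the transition state lie? How high is the barrier?

Before you read any bond orders you need a convention: by bond order is meant the Wiberg bond order in the IAO basis, by charge the IAO charge. And before any energy you need a second one: the level is B3LYP-D3(BJ)/def2-SVP in the gas phase and the energies are given in electronic energy, unless something else is named; a barrier is counted from the complex of the two partners.

Take the position of the saddle point to begin with. In the calculation the transition state lies at 19% of the stretch of the path in which the bonds change. What does it cost to get there? The computed path has a barrier of 10.1 kcal/mol in electronic energy above the complex of the two partners at B3LYP-D3(BJ)/def2-SVP in the gas phase. A single-point energy on the same geometry yields a barrier of 14.3 kcal/mol in electronic energy above the complex of the two partners at ωB97M-V/def2-TZVP//B3LYP-D3(BJ)/def2-SVP in the gas phase.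

Now walk on past the top and stop near the middle of the stretch. What do you look at there? Look at the two distances between the partners, carbon to carbon and oxygen to carbon, and set the two bond orders side by side. At this stop, 52% into the stretch of the path in which the bonds change, the electronic energy at B3LYP-D3(BJ)/def2-SVP in the gas phase stands at 7.1 kcal/mol below the complex of the two partners; C4-C8 is 1.62 Å long (bond order 0.86), O6-C9 is 2.40 Å long (0.30).

You have both bonds in front of you at one place. What is the sequence over the whole path? The calculation finds that along the path C4-C8 changes before O6-C9.

What remains to be looked at? Go to the product end of the stretch. Keep your eye on the oxygen end, on the contact between O6 and the carbon that bears the methoxy group, and read the energy along with it. There, 99% into the stretch of the path in which the bonds change, the electronic energy at B3LYP-D3(BJ)/def2-SVP in the gas phase stands at 32.7 kcal/mol below the complex of the two partners; C4-C8 is 1.52 Å long (bond order 0.98), O6-C9 is 1.57 Å long (0.79).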